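`COc1cccc([C:4](=[O:8])/[CH:6]=[C:9](/C)[O:3][SiH3:2])c1`

Note to self on this silyl shift. Groups come up for reading off the drawing. C4 is a ketone carbon: it holds the carbonyl oxygen O8 and a phenyl ring with a methoxy group meta to the attachment point, and its third neighbour is C6. C6 bears one hydrogen and is double-bonded to C9. C9 holds a methyl group and O3, and O3 holds the silyl group, with Si2 carrying three hydrogens. As drawn, the double bond has C4 and O3 on the same side, with the methyl group opposite C4. The reaction as drawn: `COc1cccc([C:4](=[O:8])/[CH:6]=[C:9](/C)[O:3][SiH3:2])c1>>COc1cccc(/[C:4]([O:8][SiH3:2])=[CH:6]/[C:9](C)=[O:3])c1`.

Reading across the arrow, nothing is lost and nothing is added: this is an isomerisation, and neither side has a formal charge. Si2 leaves O3 and ends up on O8, and those two oxygens are linked through the three-carbon chain C9, C6, C4. One bond to silicon forms, O8-Si2, and one breaks, O3-Si2. The carbon chain has to answer for that. O8 ends as a silyl ether oxygen, so O8-C4 drops to a single bond. O3 ends as a carbonyl oxygen on C9, so C9-O3 rises to a double bond. Between them, C6-C9 drops to a single bond and C4-C6 rises to a double bond. C9 is now the ketone carbon, still with its methyl group, and C4 holds the silyloxy group and the methoxyphenyl ring. As drawn, the new double bond has O8 and C9 on the same side.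

Each number in a solvent rests on single points at the gas-phase geometries, in electronic energy at B3LYP-D3(BJ)/def2-SVP, and is set against the gas phase; the barrier is counted from the minimum at the reactant end of the path; up to 0.5 kcal/mol counts as about the same. In the calculation the silyl shift from O3 to O8 has a barrier of 4.3 kcal/mol in the gas phase. With the conductor-like model, acetonitrile lowers the barrier by 1.2 kcal/mol; toluene lowers it by 0.7 kcal/mol. With SMD, acetonitrile lowers the barrier by 1.4 kcal/mol; toluene lowers it by 0.6 kcal/mol. For each solvent the two continuum models, the conductor-like one and SMD, give barriers within 0.5 kcal/mol of each other. The charges are IAO charges. The labelled atoms, as drawn, are the silicon Si2, the oxygens O3 and O8, and the chain carbons C4, C6 and C9; at them O8-Si2 forms, O3-Si2 breaks, C4-C6 rises to a double bond, C9-O3 rises to a double bond, O8-C4 drops to a single bond and C6-C9 drops to a single bond. The labelled atoms bear about as much charge, whatever its sign, at the transition state as at the reactant end of the path. In every 100 steps computed alike whose labelled atoms bear about as much charge, signs aside, at the transition state, acetonitrile in the conductor-like model lowers the barrier in 46, raises it in 18 and leaves it about the same in 36: this step belongs to the 46 with the lower barrier; in SMD acetonitrile lowers this step's barrier.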